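`C[C:9]1=[CH:7][CH2:11][CH:10]=[C:4](c2cccc(Cl)c2)[CH2:5]1`

A: A methyl group sits on C9 and a chlorophenyl group on C4, in the step drawn here: `C[C:9]1=[CH:7][CH2:11][CH:10]=[C:4](c2cccc(Cl)c2)[CH2:5]1>>C[c:9]1[cH:7][cH:11][cH:10][c:4](-c2cccc(Cl)c2)[cH:5]1.[H][H]`.

B: And the reacting atoms?

A: C5 and C11 are the two methylene carbons of the ring, bearing H5 and H11. C5 lies between C4 and C9, so both substituted carbons flank it. C11 lies between C7 and C10, and those two carry only hydrogen.

B: What kind of step is it?

A: As drawn, from left to right, this step is a loss of dihydrogen from a cyclohexa-1,4-diene to an arene.

B: Name the bonds.

A: H11-C11 and C5-H5 break, and H11-H5 forms. The six-membered ring ends up as the arene, with the methyl and chlorophenyl groups still in place.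

B: What would one expect from those structures alone?

A: The forecaster reasoned that two carbon-hydrogen bonds, which it mistook for strong ones though they are doubly allylic and weak for their kind, would have to stretch before the new bond and the ring paid back, and it expected the barrier to come from that cost. The forecaster reasoned that the groups flanking C5 would weaken C5-H5, which is probably mistaken, as they are better placed to weaken H11-C11 through the double bonds. It expected C5-H5 to run slightly ahead of H11-C11.

B: And the position of the transition state?

A: The forecaster judged that the long stretches would place the transition state central. It expected a single smooth stage with no intermediate.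

B: Which energies and bond orders are we using?

A: What follows is electronic energy at B3LYP-D3(BJ)/def2-SVP in the gas phase wherever nothing else is named, with each barrier counted from the minimum at the reactant end of the path. By bond order is meant the Wiberg bond order in the IAO basis, by charge the IAO charge.

B: Where do H11 and H5 stand at the opening of the stretch?

A: At 1% of the stretch of the path in which the bonds change the electronic energy at B3LYP-D3(BJ)/def2-SVP in the gas phase is 20.9 kcal/mol above the minimum at the reactant end of the path, with H11-H5 at 1.62 Å (bond order 0.04), H11-C11 at 1.15 Å (0.86), C5-H5 at 1.15 Å (0.87).

B: Where does the transition state lie?

A: The transition state lies at 35% of the stretch of the path in which the bonds change. The blind forecast that the transition state would be central holds: judged by how far the bond changes have come, the transition state is central.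

B: How high is that saddle point?

A: The climb comes out as a barrier of 46.5 kcal/mol in electronic energy above the minimum at the reactant end of the path at B3LYP-D3(BJ)/def2-SVP in the gas phase. Beside it stands a barrier of 50.1 kcal/mol in electronic energy above the minimum at the reactant end of the path at ωB97M-V/def2-TZVP//B3LYP-D3(BJ)/def2-SVP in the gas phase. The blind forecast of 44.0 kcal/mol for the barrier in electronic energy above the minimum at the reactant end of the path at B3LYP-D3(BJ)/def2-SVP in the gas phase was 2.5 kcal/mol too low.

B: Do H11-C11 and C5-H5 change together or one after the other?

A: The blind forecast that C5-H5 would change before H11-C11 along the path does not hold: along the path H11-C11 and C5-H5 change together. At the transition state, H11-C11 and C5-H5 are about equally far along. H11-C11 is half changed at 34% of the stretch of the path in which the bonds change, and C5-H5 is half changed at 35% of that stretch.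

B: And the course of the whole path?

A: The blind forecast that the path would run in one stage holds: the path runs in one stage.

B: Where do H11 and H5 stand at the close of the stretch?

A: At 95% of the stretch of the path in which the bonds change the electronic energy at B3LYP-D3(BJ)/def2-SVP in the gas phase is 22.6 kcal/mol above the minimum at the reactant end of the path, with H11-H5 at 0.77 Å (bond order 0.93), H11-C11 at 2.11 Å (0.05), C5-H5 at 2.09 Å (0.05). The point at 95% of that stretch is not the path's end: its energy stands 24.2 kcal/mol above the minimum at the product end of the path. The calculation gives a reaction energy in electronic energy between the minima at the two ends of the path at B3LYP-D3(BJ)/def2-SVP in the gas phase that comes to -1.6 kcal/mol.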